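Notes on this one, drawing before numbers. Start with the reaction as drawn: `C[N+:3](=[CH2:1])[N-:4]C(=O)C(F)(F)F.N#CC[CH:8]=[CH2:2]>>C[N:3]1[CH2:1][C@@H:8](CC#N)[CH2:2][N:4]1C(=O)C(F)(F)F`. N3 carries a methyl group and the methylene end C1, and the neighbouring N4 carries the trifluoroacetyl group. On the alkene, C8 bears the cyanomethyl group and C2 is the bare methylene end.

As drawn, from left to right, this step is a 1,3-dipolar cycloaddition of an azomethine imine to an alkene.

Two bonds form: C1-C8 and N4-C2. The drawn product holds a five-membered ring with its two nitrogens adjacent. The saddle point in these notes is the exo one.

From the structures one would expect the trifluoroacetyl group to pull the negative charge of the dipole into the carbonyl. The forecaster reasoned that this would make the dipole more stable and somewhat less reactive and raise the barrier over that of a bare azomethine imine. The forecaster thought the cyanomethyl group would neither strongly activate nor deactivate the double bond. The forecaster reasoned that a carbon-carbon pi bond and the delocalized dipole system would give way to two new sigma bonds. It expected the step to be exothermic, and loss of the dipole's charge separation should add to the driving force.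

Now for the energies. Unless something else is named, barriers are counted from the separated molecules and given in electronic energy, in the gas phase, at ωB97M-V/def2-TZVP//B3LYP-D3(BJ)/def2-SVP. The calculation puts the step at a barrier of 11.6 kcal/mol in electronic energy above the separated molecules at ωB97M-V/def2-TZVP//B3LYP-D3(BJ)/def2-SVP in the gas phase.

The blind forecast of 14.0 kcal/mol for the barrier in electronic energy above the separated molecules at ωB97M-V/def2-TZVP//B3LYP-D3(BJ)/def2-SVP in the gas phase lies 2.4 kcal/mol over the calculated value.

Next question: how much does that number hang on the method? The barrier in electronic energy above the separated molecules in the gas phase, always with the saddle point and the minima on both sides as optimised at B3LYP-D3(BJ)/def2-SVP, comes to 5.2 kcal/mol at B3LYP-D3(BJ)/def2-SVP, 13.4 kcal/mol at B3LYP/6-31G(d), 4.6 kcal/mol at B3LYP-D3(BJ)/6-31G(d), 10.0 kcal/mol at B3LYP-D3(BJ)/def2-TZVP and 11.6 kcal/mol at ωB97M-V/def2-TZVP.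

Now the shifts one at a time, each starting from the level of the geometry. Going from B3LYP-D3(BJ)/def2-SVP to B3LYP/6-31G(d)//B3LYP-D3(BJ)/def2-SVP, in electronic energy in the gas phase, raises the barrier, counted from the separated molecules, by 8.2 kcal/mol. Next, going from B3LYP-D3(BJ)/def2-SVP to B3LYP-D3(BJ)/6-31G(d)//B3LYP-D3(BJ)/def2-SVP, in electronic energy in the gas phase, moves the barrier, counted from the separated molecules, by 0.6 kcal/mol: the two values count as about the same. The third one: going from B3LYP-D3(BJ)/def2-SVP to B3LYP-D3(BJ)/def2-TZVP//B3LYP-D3(BJ)/def2-SVP, in electronic energy in the gas phase, raises the barrier, counted from the separated molecules, by 4.8 kcal/mol.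

Where does the step lead? The path ends with a reaction energy of -33.3 kcal/mol in electronic energy between the minima at the two ends of the path at B3LYP-D3(BJ)/def2-SVP in the gas phase. The same minima show a reaction energy of -35.8 kcal/mol in electronic energy between the minima at the two ends of the path at ωB97M-V/def2-TZVP//B3LYP-D3(BJ)/def2-SVP in the gas phase. The separated molecules show a reaction energy of -45.6 kcal/mol in electronic energy between the separate, relaxed molecules of the two sides at ωB97M-V/def2-TZVP//B3LYP-D3(BJ)/def2-SVP in the gas phase.

The blind forecast of -38.0 kcal/mol for the reaction energy in electronic energy between the separate, relaxed molecules of the two sides at ωB97M-V/def2-TZVP//B3LYP-D3(BJ)/def2-SVP in the gas phase lies 7.6 kcal/mol over the calculated value.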